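`[H]/N=[CH:7]\[C:1](N)=[N:3]/[OH:5]`

Look at what sits around the reacting atoms, class. C1 carries an amino group and has a double bond to N3. N3 carries the hydroxyl oxygen O5. Next to C1 stands C7, an imine carbon whose nitrogen bears a hydrogen. Here is the step as drawn: `[H]/N=[CH:7]\[C:1](N)=[N:3]/[OH:5]>>N[C:1]#[N:3].[H]/N=[CH:7]\[OH:5]`. Read across the arrow and you can name the changes. C7-O5 forms, C1-C7 breaks, O5-N3 breaks, and C1-N3 rises to a triple bond. C1 keeps its amino group, and O5 ends up as a hydroxyl group on C7. At the transition state the reacting atoms form a ring of four atoms.

What would you forecast from those structures alone? The forecaster reasoned that O5-N3 would be the weak point and would move first. It expected O5 to slide over to C7 and C1-C7 to release only then. The forecaster concluded that the path would run in two stages: oxygen transfer, then carbon-carbon cleavage. It judged that the weak nitrogen-oxygen bond and the stable products would moderate the cost of the four-centre shift. It expected a central transition state, since O5-N3 should be substantially broken there and C1-C7 only partly stretched.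

Now you follow the path from the reactant end. Barriers are counted from the minimum at the reactant end of the path; unless something else is named they are given in electronic energy, in the gas phase, at B3LYP-D3(BJ)/def2-SVP. Bond orders are Wiberg bond orders in the IAO basis. Keep your eye on C7-O5, C1-C7 and O5-N3: at 1% of the stretch of the path in which the bonds change the electronic energy at B3LYP-D3(BJ)/def2-SVP in the gas phase is 13.9 kcal/mol above the minimum at the reactant end of the path, with C7-O5 at 2.30 Å (bond order 0.05), C1-C7 at 1.50 Å (0.96), O5-N3 at 1.46 Å (0.97).

Where does the transition state lie? The transition state comes at 57% of the stretch of the path in which the bonds change. How high is the climb? The calculation gives a barrier in electronic energy above the minimum at the reactant end of the path at ωB97M-V/def2-TZVP//B3LYP-D3(BJ)/def2-SVP in the gas phase that comes to 64.8 kcal/mol. Beside it stands a barrier in electronic energy above the minimum at the reactant end of the path at B3LYP-D3(BJ)/def2-SVP in the gas phase that comes to 60.6 kcal/mol. The blind forecast of 42.0 kcal/mol for the barrier in electronic energy above the minimum at the reactant end of the path at B3LYP-D3(BJ)/def2-SVP in the gas phase lies 18.6 kcal/mol under the calculated value. As for the place of the saddle point, the blind forecast that the transition state would be central holds: the three forming and breaking bonds have made 43% of their change in bond order at the transition state, on average: by that measure (under 40% early, over 60% late) it is central; where it lies on the way, in per cent of the stretch, is another measure.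

Do the bonds change together or one after the other? Along the path C1-C7 lags behind O5-N3. For these two bonds, O5-N3 reaches half of its change at 56% of the stretch of the path in which the bonds change, and C1-C7 reaches half of its change at 74% of that stretch. Concerning O5-N3 and C7-O5, the blind forecast that O5-N3 would change before C7-O5 along the path stays open: the calculation does not settle it. The forecast that the path would run in two stages does not hold: the path runs in one stage.

Now look at C7-O5, C1-C7 and O5-N3 once more, near the close of the stretch: at 98% of the stretch of the path in which the bonds change the electronic energy at B3LYP-D3(BJ)/def2-SVP in the gas phase is 9.1 kcal/mol above the minimum at the reactant end of the path, with C7-O5 at 1.35 Å (bond order 1.07), C1-C7 at 2.11 Å (0.12), O5-N3 at 2.29 Å (0.02). The point at 98% of that stretch is not the path's end: its energy stands 38.4 kcal/mol above the minimum at the product end of the path. The step comes with a -29.3 kcal/mol reaction energy in electronic energy between the minima at the two ends of the path at B3LYP-D3(BJ)/def2-SVP in the gas phase.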